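`Fc1cc(F)cc([C:5]2=[CH:8][C@@H:4]3O[C@H:6]2[CH:1]=[CH:7]3)c1>>Fc1cc(F)cc([C:5]#[CH:8])c1.o1[cH:4][cH:7][cH:1][cH:6]1`

`CC(=O)N(C)[C:5]1=[CH:8][C@H:4]2O[C@@H:6]1[CH:1]=[CH:7]2>>CC(=O)N(C)[C:5]#[CH:8].o1[cH:4][cH:7][cH:1][cH:6]1`

The pair shown is made of two reactions of a single class: from left to right as drawn, a retro-Diels-Alder loss of an alkyne from a 7-oxanorbornadiene to a furan each time.

Shared by both reactions: the left-hand side is one bicyclic molecule, a six-membered carbon ring spanned by a single oxygen bridge. That oxygen is bonded to C4 and C6, and the ring has its double bonds at C5-C8 and C7-C1. The right-hand side is two separate molecules each time. One is furan, identical in both reactions, built from C4, C7, C1, C6 and the bridge oxygen. The other is an alkyne built from C5 and C8.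

Bond changes, the same for both: C4-C8 breaks and C6-C5 breaks. No bond forms between atoms that were unbonded on the left-hand side. C4-C7 rises to a double bond, C1-C6 rises to a double bond, and C7-C1 drops to a single bond. C5-C8 is drawn triple on the right-hand side.

The one changed group stands on C5, an atom whose bonds change, on both sides. In the 3,5-difluorophenyl member it is a benzene ring bonded to C5 through a ring carbon, with the two fluorines further off. In the acetyl(methyl)amino member it is a nitrogen bonded directly to C5, and that nitrogen carries a methyl and an acetyl. On the left-hand side, C5 is an alkene carbon of the ring, next to C6 and C8. On the right-hand side, C5 is the alkyne carbon opposite the hydrogen-bearing C8.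

Structures are not part of the comparison: reactants and products are the gas-phase ones in both media; reaction energies are ranked with their signs, the more negative being the lower, and not ranked at 1.0 kcal/mol or less apart; either member's reaction energy is a difference between the separate, relaxed molecules of the two sides: right-hand side less left-hand side; neither the kind of energy nor the level changes: each number is an electronic reaction energy at B3LYP-D3(BJ)/def2-SVP.

The reaction energies in the gas phase are 13.0 kcal/mol (the 3,5-difluorophenyl member) and 14.5 kcal/mol (the acetyl(methyl)amino member), so that the 3,5-difluorophenyl member lies 1.5 kcal/mol lower.

The 3,5-difluorophenyl member has a reaction energy of 13.1 kcal/mol in a conductor-like polarizable continuum model of toluene, the acetyl(methyl)amino member one of 14.7 kcal/mol: the 3,5-difluorophenyl member is lower in reaction energy by 1.6 kcal/mol.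

On paper, the acetyl(methyl)amino member's reaction forwards and the 3,5-difluorophenyl member's backwards add up to an exchange, whose energy is the acetyl(methyl)amino member's reaction energy less the 3,5-difluorophenyl member's.

As the medium changes, the 3,5-difluorophenyl member's reaction energy shifts by +0.1 kcal/mol, the acetyl(methyl)amino member's by +0.2 kcal/mol; the difference between the two changes by 0.1 kcal/mol, from +1.5 kcal/mol to +1.6 kcal/mol.

Within the class (202 counted pairs from 157 reactions), the median sizes are 0.6 kcal/mol for the shift of a reaction energy and 0.2 kcal/mol for the change of a difference; in eight pairs out of ten the change stays at 0.4 kcal/mol or less; of 108 pairs with a lower member in the gas phase, that member is still the lower in the conductor-like model of toluene in 101, the other one in none, and the call is too close in 7; this pair is part of that count.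

In the case of one more pair from this class, take the difference as it stands in the gas phase and use that value in the conductor-like model of toluene: eight pairs out of ten stay within 0.4 kcal/mol; the lower member stays the lower in 101 of 108 pairs that can be ranked; the 0.2 kcal/mol of a difference compares with 0.6 kcal/mol for a reaction energy on its own: at least double; the 0.4 kcal/mol reflects how the differences scatter, not how accurate the continuum model is.

The rule, applied to this pair, misses by 0.1 kcal/mol, within the 0.4 kcal/mol allowed; the ranking is the same both times: the 3,5-difluorophenyl member lies lower in the gas phase and in the conductor-like model of toluene.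

How often such an estimate holds was counted on some computed cases of the class; for further cases it may hold less often.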